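`c1cccc(-c2nc(c(C#N)c3CC(C)(C)OCc32)N2C[CH2:1][N:3]([C:6]([C:5](=O)[O:7]CC)=[O:2])[CH2:4]C2)c1`

Beside C6 we find O2 as a carbonyl oxygen and C5, the carbonyl carbon of an ethyl ester that reaches its ethyl group through O7. Beside N3 we find the methylene carbons C1 and C4, both members of a piperazine ring. Let us put the whole molecule on the board: `c1cccc(-c2nc(c(C#N)c3CC(C)(C)OCc32)N2C[CH2:1][N:3]([C:6]([C:5](=O)[O:7]CC)=[O:2])[CH2:4]C2)c1`. Across that ring the far nitrogen carries a pyridine with a nitrile and a phenyl group on it, and the pyridine shares an edge with a saturated ring holding an oxygen and a carbon with paired methyl groups. All of that lies away from C6-N3, the bond we turn. The step is a rotation around the carbon-nitrogen bond in a tertiary amide. We hold the piperazine in view and let the unit made of C5, C6 and O2 swing around the bond. Both geometries and energies were obtained with the neural network potential OrbMol v2. The drawing leaves several things open, and we write them on the board. Where does O2 travel as the bond turns, and where do the ring carbons sit at the top? Does N3 keep its plane there? What happens to C6-N3 and C6-O2 on the way up? Does the ester on C5 hold still? How tall is the climb, and do the ends sit level?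

We begin with the ends of the path. The side of O2 is held by C4 in the starting form and by C1 in the final form. C4 and C1 are alike in the drawing, so any gap between the ends comes from the shape of the rest. Now we follow O2 around the bond. At the top of the barrier the dihedral angle O2-C6-N3-C1 comes to 64°; it is about -175° in the starting form and about -5° in the final form. The dihedral angle O2-C6-N3-C4 goes from about -10° in the starting form to -62° at the top of the barrier and to about 175° in the final form. At the top of the barrier both groups on N3 lean toward O2, one on each face of the carbonyl plane. We move our chalk to the centre of the motion. In the starting form the sum of the three bond angles at N3 is 359°, at the top of the barrier about 335°, in the final form 360°. C6-N3 is 1.35 Å in the starting form, 1.42 Å at the top of the barrier and 1.35 Å in the final form. C6-O2 goes from 1.22 Å in the starting form to 1.20 Å at the top of the barrier and to 1.22 Å in the final form. Now we glance along the chain toward the ester. A turn about C5-C6 comes with the motion. The twist about C5-C6 (zero when flat) is about 80° in the starting form, about 70° at the top of the barrier and about 90° in the final form. The potential was trained to match ωB97M-V with def2-TZVPD. Energies come last. Values are gas-phase electronic energy, measured from the starting minimum. The path demands a climb of 21.8 kcal/mol to the saddle point. The barrier is that of a single starting conformer. On the board we also write a barrier of 18.7 kcal/mol for the way back. The end lies 3.1 kcal/mol above the start. Only one of the two paths over the top was calculated.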